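An isopropyl group sits on the carbon end of the first molecule, and a trifluoromethoxy group sits on one alkene carbon of the second, in the reaction as drawn: `CC(C)/[CH:2]=[S+:1]/[O-:6].C/[CH:4]=[CH:3]\OC(F)(F)F>>CC(C)[C@@H:2]1[S:1][O:6][C@H:4](C)[C@@H:3]1OC(F)(F)F`. The step drawn here, read from left to right, is a 1,3-dipolar cycloaddition of a sulfine (a thiocarbonyl oxide) to an alkene.

The sulfine carbon C2 carries the isopropyl group and one hydrogen, and it is double-bonded to S1. S1 bears a formal positive charge and holds O6, which bears a formal negative charge. In the alkene, each of the two carbons holds one hydrogen. C3 carries the trifluoromethoxy group through its oxygen, and C4 carries a methyl group. The oxygen of the trifluoromethoxy group stays bonded to C3 and takes no part in the bond changes. Two bonds form: C2-C3 joins the carbon end of the sulfine to the alkene carbon with the oxygen substituent, and O6-C4 joins the sulfine oxygen to the alkene carbon with the methyl group. C2-S1 drops to a single bond, and C3-C4 drops to a single bond. S1-O6 is drawn as a single bond on both sides of the arrow. At the saddle point the reacting atoms form a ring of five atoms, and the transition state is endo.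

The product carries no formal charges and holds a new ring of five atoms, made up of sulfur, oxygen and three carbons. Each of these carbons bears one hydrogen and one of the three substituents, and each is drawn with a defined configuration.

Counted from the separated molecules: electronic energies, gas phase, geometries from B3LYP-D3(BJ)/def2-SVP throughout. This step's barrier reads 8.5 kcal/mol at B3LYP-D3(BJ)/def2-SVP and 18.7 kcal/mol at B3LYP-D3(BJ)/def2-TZVP, a move by +10.2 kcal/mol. Its class, 423 steps computed alike, has a median of +9.3 kcal/mol for that change, with eight of ten from +7.8 kcal/mol to +11.0 kcal/mol: this step lies inside that span. In eight of ten or more of these steps the class's median, added to the barrier at B3LYP-D3(BJ)/def2-SVP, gave the barrier at B3LYP-D3(BJ)/def2-TZVP to within 1.7 kcal/mol: on a next step of the class computed alike allow for that much. This step's own sum, 17.8 kcal/mol, misses its barrier at B3LYP-D3(BJ)/def2-TZVP by 0.9 kcal/mol: within the allowance.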